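Which bonds change in this silane, and how should I read its barrier?

Start with what sits at the reacting atoms in the drawing: `C/[CH:5]=[CH:7]/[CH2:3][SiH2:4]c1ccc(Br)cc1>>C[C@@H:5]([CH:7]=[CH2:3])[SiH2:4]c1ccc(Br)cc1`.

The step drawn here, read from left to right, is a 1,3-silyl shift of an allylsilane.

On the left, Si4 carries two hydrogens and a para-bromophenyl group, and its fourth bond runs to C3, a methylene carbon. C3 is bonded to C7, and C7 is joined by a double bond to C5. C7 and C5 each bear one hydrogen, and C5 also bears a methyl group. The double bond is drawn trans, with the methyl group on C5 and the methylene carbon C3 on opposite sides of it. The bromine stands on the ring carbon opposite the one bonded to silicon, and neither the bromine nor the ring takes part in any bond that changes.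

Now take the four bonds that do change, all of them among the four labelled atoms. Si4-C3 breaks and Si4-C5 forms. C3-C7 rises to a double bond, and C7-C5 drops to a single bond. Silicon is bonded at one end of the chain C3, C7, C5 on the left and at the other end on the right, and it keeps its two hydrogens and its aryl group.

In the product, C3 is the terminal methylene of a vinyl group whose other carbon is C7, and C5 bears a hydrogen, the methyl group, that vinyl group and the silyl group. These are four different groups, so C5 is a stereocentre, drawn with one defined configuration.

Counted from the reactant at its lowest located minimum; in this class one molecule passes through the saddle point; all at B3LYP-D3(BJ)/def2-SVP in the gas phase, the geometries and harmonic frequencies too.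

The energy that vibrations keep at absolute zero, the zero-point energy, differs between starting point and saddle point: that difference is added.

A correction of -1.0 kcal/mol leads from 48.7 kcal/mol in electronic energy to 47.7 kcal/mol with zero-point energy.

Four in five of 145 counted reactions of the class show a correction from -1.3 kcal/mol to -0.9 kcal/mol, median -1.1 kcal/mol.

Among these reactions a correction of -1.1 kcal/mol brought the electronic barrier to the one with zero-point energy, within a margin of 0.2 kcal/mol, in at least four cases in five.

For this reaction the median correction gives 47.6 kcal/mol, the computed barrier 47.7 kcal/mol: a gap of 0.1 kcal/mol, inside the margin.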